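`[CH:1]#[CH:3].FC(F)(F)c1ccc([S:2][OH:5])cc1>>FC(F)(F)c1ccc([S@@:2]([CH:3]=[CH2:1])=[O:5])cc1`

`[CH:1]#[CH:3].C1CC([S:2][OH:5])C1>>C1CC([S@:2]([CH:3]=[CH2:1])=[O:5])C1`

Taken from left to right as drawn, the one reaction is a syn addition of a sulfenic acid to an alkyne over five centres, giving the vinyl sulfoxide and so is the other.

Both reactions share the alkyne and the reacting part of its partner. On the left-hand side of each stand the alkyne, with C1 and C3 joined by a triple bond, and a sulfenic acid, in which S2 carries O5 and O5 carries H5. On the right-hand side of each stands one molecule, the vinyl sulfoxide. Two bonds are new there: C1-H5 and C3-S2. O5-H5 is gone. C1-C3 is drawn as a double bond on the right-hand side, and the sulfur-oxygen bond, single on the left-hand side, is drawn double on the right-hand side. In that product S2 bears O5, C3 and the varied group, while C1 is a methylene end, holding the former H5 and its original hydrogen.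

The one group that is changed is the group on S2. In the 4-(trifluoromethyl)phenyl member it is a benzene ring bonded to S2 through one ring carbon, with the trifluoromethyl group para to that carbon. In the cyclobutyl member it is a four-membered carbon ring, bonded to S2 through one ring carbon. On both sides of each reaction this group stands directly on S2, an atom whose bonds change.

At neither level is a structure relaxed again: reactants and products stand as optimised at B3LYP-D3(BJ)/def2-SVP; one definition serves both members: right-hand side less left-hand side, taken between the separate, relaxed molecules of the two sides; reaction energies are ranked with their signs, the more negative being the lower, and not ranked at 1.0 kcal/mol or less apart; what is compared throughout is the electronic reaction energy in the gas phase.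

The 4-(trifluoromethyl)phenyl member has a reaction energy of -25.3 kcal/mol at B3LYP-D3(BJ)/def2-SVP, the cyclobutyl member one of -29.4 kcal/mol, so that the cyclobutyl member lies 4.1 kcal/mol lower.

The 4-(trifluoromethyl)phenyl member's reaction energy at ωB97M-V/def2-TZVP amounts to -29.7 kcal/mol, the cyclobutyl member's to -33.0 kcal/mol: the cyclobutyl member is lower in reaction energy by 3.3 kcal/mol.

The difference, the cyclobutyl member's reaction energy less the 4-(trifluoromethyl)phenyl member's, is what a formal exchange would cost or give: the cyclobutyl member's reaction forwards together with the 4-(trifluoromethyl)phenyl member's backwards.

Putting ωB97M-V/def2-TZVP in place of B3LYP-D3(BJ)/def2-SVP shifts the 4-(trifluoromethyl)phenyl member's reaction energy by -4.4 kcal/mol and the cyclobutyl member's by -3.6 kcal/mol; with its sign, the difference is -4.1 kcal/mol before and -3.3 kcal/mol after the change, 0.8 kcal/mol apart.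

For this class the count runs over 217 pairs, which draw on 172 reactions: this change of level shifts a reaction energy by 4.4 kcal/mol and the difference within a pair by 0.5 kcal/mol, median sizes; in eight pairs out of ten the difference changes by at most 1.2 kcal/mol; of 144 pairs with a lower member at B3LYP-D3(BJ)/def2-SVP, that member is still the lower at ωB97M-V/def2-TZVP in 124, the other one in none, and the call is too close in 20; this pair is part of that count.

In the case of one more pair from this class, estimate the difference at ωB97M-V/def2-TZVP by the one at B3LYP-D3(BJ)/def2-SVP; eight times out of ten the two lie within 1.2 kcal/mol; the lower member stays the lower in 124 of 144 pairs that can be ranked; one reaction energy alone shifts by 4.4 kcal/mol in the median, at least double the 0.5 kcal/mol of a difference; what is measured is the change of level, not the error of either level.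

Held against that rule, this pair's difference changes by 0.8 kcal/mol, within the rule's 1.2 kcal/mol; the ranking is the same both times: the cyclobutyl member lies lower at B3LYP-D3(BJ)/def2-SVP and at ωB97M-V/def2-TZVP.

How often such an estimate holds was counted on some computed cases of the class; for further cases it may hold less often.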